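I start with the two molecules. In `FC=[C:8]=[O:7]`, a fluorine sits on the carbon next to C8, and C8 carries O7 through a double bond. In `O=[C:4]=[CH:2]C(F)(F)F`, a trifluoromethyl group sits on C2, and C2 is double-bonded to C4, which also carries a doubly bonded oxygen. Now the product, `O=[C:4]1[O:7]/[C:8](=C\F)[C@H:2]1C(F)(F)F`. Its ring has four atoms: C2, C8, O7 and C4. The trifluoromethyl group stays on C2. The fluorine-bearing carbon stays on C8, joined by a double bond outside the ring. C4 keeps its doubly bonded oxygen.

So two bonds form: C2-C8 and C4-O7. C2-C4 drops to a single bond. C8-O7 drops to a single bond. That settles the bonds, and I move on.

As drawn, from left to right, this step is a [2+2] cycloaddition of two ketenes to a 4-alkylidene beta-lactone (the diketene type).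

The saddle point and the minima on both sides were optimised at B3LYP-D3(BJ)/def2-SVP. Every other level here is a single point on those geometries. Two things are open. What does each other level do to the barrier? How high is the barrier at each level? Energies are given in electronic energy at B3LYP-D3(BJ)/def2-SVP in the gas phase, unless something else is named, and a barrier is counted from the separated molecules.

I take the shifts now, starting with the dispersion term. At B3LYP-D3(BJ)/def2-SVP, in electronic energy, the D3(BJ) dispersion term lowers the barrier, counted from the separated molecules, by 5.0 kcal/mol. Next comes the first of the two remaining levels. Going from B3LYP-D3(BJ)/def2-SVP to ωB97X-D/6-311+G(d,p)//B3LYP-D3(BJ)/def2-SVP, in electronic energy in the gas phase, raises the barrier, counted from the separated molecules, by 3.0 kcal/mol. One level remains. Going from B3LYP-D3(BJ)/def2-SVP to ωB97X-D/def2-TZVP//B3LYP-D3(BJ)/def2-SVP, in electronic energy in the gas phase, raises the barrier, counted from the separated molecules, by 3.6 kcal/mol.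

Now for the barriers, in the same order. My starting point is the level of the geometry, where the calculation finds a barrier in electronic energy above the separated molecules at B3LYP-D3(BJ)/def2-SVP in the gas phase that comes to 15.7 kcal/mol. The next entry is a barrier in electronic energy above the separated molecules at B3LYP/def2-SVP//B3LYP-D3(BJ)/def2-SVP in the gas phase that comes to 20.7 kcal/mol. After it I write down a barrier in electronic energy above the separated molecules at ωB97X-D/6-311+G(d,p)//B3LYP-D3(BJ)/def2-SVP in the gas phase that comes to 18.7 kcal/mol. The last entry is a barrier in electronic energy above the separated molecules at ωB97X-D/def2-TZVP//B3LYP-D3(BJ)/def2-SVP in the gas phase that comes to 19.2 kcal/mol.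

One question is left: what separates the two ketenes from the four-membered ring, end to end? I keep the same order of levels. For the level of the geometry, the step has a reaction energy in electronic energy between the separate, relaxed molecules of the two sides at B3LYP-D3(BJ)/def2-SVP in the gas phase that comes to -38.2 kcal/mol. The next entry is a reaction energy in electronic energy between the separate, relaxed molecules of the two sides at B3LYP/def2-SVP//B3LYP-D3(BJ)/def2-SVP in the gas phase that comes to -34.2 kcal/mol. Then I note a reaction energy in electronic energy between the separate, relaxed molecules of the two sides at ωB97X-D/6-311+G(d,p)//B3LYP-D3(BJ)/def2-SVP in the gas phase that comes to -36.3 kcal/mol. I finish with a reaction energy in electronic energy between the separate, relaxed molecules of the two sides at ωB97X-D/def2-TZVP//B3LYP-D3(BJ)/def2-SVP in the gas phase that comes to -36.7 kcal/mol.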